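Look at the reacting atoms in `C[C:7](C)=[NH:6].C=C[CH:9]([NH2:1])[CH3:2]>>[H]/[N:1]=[CH:9]/C=C.C[C:7](C)([NH2:6])[CH3:2]`: C7 bears two methyl groups and a double bond to N6, which carries one hydrogen, and C9 bears a hydrogen, a vinyl group, the methyl carbon C2 and the amino nitrogen N1. Sorted by what happens to the bonds, this step stands with steps that start from two molecules, from a public data set, recomputed at one level, in which likewise a carbon-carbon bond forms, a hydrogen-nitrogen bond forms, a carbon-carbon bond breaks, a hydrogen-nitrogen bond breaks, a carbon-nitrogen single bond becomes a double bond and a carbon-nitrogen double bond becomes a single bond. Of a structure only the changing bonds, and which of them have an atom in common, decide on membership; 10 non-hydrogen atoms is the largest member's size. What are the two molecules you start from? One is the imine of acetone, `C[C:7](C)=[NH:6]`, and the other is a primary amine, `C=C[CH:9]([CH3:2])[NH2:1]`, whose nitrogen N1 carries two hydrogens, H1 among them. Which bonds change? On the carbon side, C2-C9 breaks and C7-C2 forms, and you see the methyl group of C2 pass from C9 to C7. On the nitrogen side, H1-N1 breaks and N6-H1 forms, and H1 passes from N1 to N6. Between these, C9-N1 rises to a double bond and C7-N6 drops to a single bond. How many atoms take part at the saddle point? The reacting atoms form a ring of six: C7, N6, H1, N1, C9 and C2. And what is new in the products? In `[H]/[N:1]=[CH:9]/C=C`, C9 carries a hydrogen and the vinyl group and is double-bonded to N1, which bears one hydrogen; in `C[C:7](C)([CH3:2])[NH2:6]`, tert-butylamine, C7 carries three methyl groups and the amino nitrogen N6, which bears two hydrogens. Measured from the separated molecules, the two barriers share one level, B3LYP-D3(BJ)/def2-SVP, which also gave geometries and harmonic frequencies; each gas counts as ideal, 1 atm, 298.15 K; in this class two molecules meet at the saddle point. To reach a free energy of activation the electronic barrier is corrected for zero-point energy, for thermal enthalpy and, through minus the temperature times its change, for entropy. This step's barrier is 62.0 kcal/mol in electronic energy and 72.7 kcal/mol in free energy: a correction of +10.7 kcal/mol. Two molecules become one unit at the saddle point, so free motion turns into vibration: the entropy term alone comes to +13.1 kcal/mol. In the 91 steps counted for this class the median correction is +10.5 kcal/mol, four in five from +8.4 kcal/mol to +11.7 kcal/mol; this step's correction lies inside that range. For a further step of the class: its electronic barrier plus 10.5 kcal/mol, margin 2.1 kcal/mol: enough in at least four of five counted steps. This step's own sum, 72.5 kcal/mol, misses the computed 72.7 kcal/mol by 0.2 kcal/mol: inside the margin. This step's electronic barrier is better taken from ωB97M-V/def2-TZVP, which on the same geometries gives 74.8 kcal/mol.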